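Given the step `CC(C)/[C:7]([CH3:2])=[CH:8]/[CH:3]=[O:1]>>CC(C)[C:7](=[CH2:2])/[CH:8]=[CH:3]\[OH:1]`, how high is its barrier, and how far does that number differ from one level of theory to another on one set of optimised structures?

H2-O1 forms and H2-C2 breaks. C2 is the methyl carbon on C7, O1 is the carbonyl oxygen on C3, and C8 stands between C7 and C3, so H2 passes from one end of a five-atom chain to the other. The atoms between the ends change their bonds in the same step: C2-C7 rises to a double bond, C8-C3 rises to a double bond, C7-C8 drops to a single bond and C3-O1 drops to a single bond. The isopropyl group on C7 stays as drawn. The step drawn here, read from left to right, is a [1,5] sigmatropic shift of hydrogen from a methyl group, cis to the carbonyl group, to the oxygen of an enone or enal, giving a dienol.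

The saddle point and the minima on both sides were optimised at B3LYP-D3(BJ)/def2-SVP in the gas phase, and every other level is a single point on those structures. Three questions are open. How high does the saddle point stand above the reactant? What does each other level give for it? By how much does each of those values differ from the one at the geometry's own level?

For what comes, energies are given in electronic energy at B3LYP-D3(BJ)/def2-SVP in the gas phase and a barrier is counted from the reactant at its lowest located minimum, unless something else is named. The climb to the saddle point comes out as a barrier of 27.3 kcal/mol at B3LYP-D3(BJ)/def2-SVP in the gas phase, in electronic energy, above the reactant at its lowest located minimum. Taking the other basis set, the calculation arrives at a barrier of 28.2 kcal/mol at B3LYP-D3(BJ)/def2-TZVP//B3LYP-D3(BJ)/def2-SVP in the gas phase, in electronic energy, above the reactant at its lowest located minimum. Two other functionals come next, each with the basis set of the optimisation. The first of them gives a barrier of 25.5 kcal/mol at PBE0-D3(BJ)/def2-SVP//B3LYP-D3(BJ)/def2-SVP in the gas phase, in electronic energy, above the reactant at its lowest located minimum. The second gives a barrier of 29.1 kcal/mol at ωB97X-D/def2-SVP//B3LYP-D3(BJ)/def2-SVP in the gas phase, in electronic energy, above the reactant at its lowest located minimum.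

Now the reaction energies, in the same order. The step comes to a reaction energy of 10.5 kcal/mol at B3LYP-D3(BJ)/def2-SVP in the gas phase, in electronic energy, between the reactant and the product, each at its lowest located minimum. The other basis set gives a reaction energy of 9.7 kcal/mol at B3LYP-D3(BJ)/def2-TZVP//B3LYP-D3(BJ)/def2-SVP in the gas phase, in electronic energy, between the reactant and the product, each at its lowest located minimum. The two other functionals give a reaction energy of 9.8 kcal/mol at PBE0-D3(BJ)/def2-SVP//B3LYP-D3(BJ)/def2-SVP in the gas phase, in electronic energy, between the reactant and the product, each at its lowest located minimum and a reaction energy of 10.7 kcal/mol at ωB97X-D/def2-SVP//B3LYP-D3(BJ)/def2-SVP in the gas phase, in electronic energy, between the reactant and the product, each at its lowest located minimum.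

That leaves the shifts in the barrier, taken one level at a time. For the other basis set, set against B3LYP-D3(BJ)/def2-SVP, B3LYP-D3(BJ)/def2-TZVP//B3LYP-D3(BJ)/def2-SVP moves the barrier, counted from the reactant at its lowest located minimum, by 0.9 kcal/mol: the two values count as about the same; both barriers are in electronic energy in the gas phase. For the first of the other functionals, set against B3LYP-D3(BJ)/def2-SVP, PBE0-D3(BJ)/def2-SVP//B3LYP-D3(BJ)/def2-SVP lowers the barrier, counted from the reactant at its lowest located minimum, by 1.8 kcal/mol; both barriers are in electronic energy in the gas phase. For the second, set against B3LYP-D3(BJ)/def2-SVP, ωB97X-D/def2-SVP//B3LYP-D3(BJ)/def2-SVP raises the barrier, counted from the reactant at its lowest located minimum, by 1.8 kcal/mol; both barriers are in electronic energy in the gas phase.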